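Bonds to account for in `COC(=O)[C:3]1=[C:9](C(C)=O)[N:4](C)[C:7](=[O:6])[C:10]1=[O:1]>>COC(=O)[C:3](/[C:9](C(C)=O)=[N:4]/C)=[C:10]=[O:1].[C-:7]#[O+:6]`: N4-C7 and C7-C10 break, and nothing new forms between atoms that were apart. The step drawn here, read from left to right, is a loss of carbon monoxide from a pyrrole-2,3-dione to an imidoylketene.

The reactant is a five-membered ring of four carbons and one nitrogen. Going round it: N4, C7, C10, C3, C9, and back to N4. C7 and C10 are neighbouring carbonyl carbons. C7 is the amide carbon, bonded to N4 and double-bonded to O6; C10 is the ketone carbon, double-bonded to O1. N4 carries a methyl group. C3 and C9 share the ring's carbon-carbon double bond, with the methyl ester group on C3 and the acetyl group on C9.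

Two molecules on the product side: the open-chain imidoylketene and carbon monoxide. Carbon monoxide is just C7 and O6, drawn with a triple bond, a formal negative charge on C7 and a formal positive charge on O6. Note the bookkeeping on the ketene side, where the drawn double bonds have shifted. N4-C9 rises to a double bond, with the methyl group on N4 and the acetyl group on C9. C3-C9 drops to a single bond. C10-C3 rises to a double bond, and C10 ends up as the ketene carbon, with one double bond to C3 and one to O1. C3 is the ketene's substituted end, bearing the methyl ester group and the imine carbon C9.

Electronic energies in the gas phase are used throughout; each reaction energy is taken between the separate, relaxed molecules of the two sides; the two levels differ in how the energy is computed, not in the structures: the geometries are those of B3LYP-D3(BJ)/def2-SVP. From B3LYP/def2-SVP to B3LYP-D3(BJ)/def2-SVP this step's reaction energy goes from 35.0 kcal/mol to 38.9 kcal/mol; that is a shift of +3.9 kcal/mol. Within the class, over 226 counted steps, the median shift is +3.9 kcal/mol and eight of ten fall between +3.4 kcal/mol and +4.2 kcal/mol; among those counted, this step lies inside that span. For a further step in this class, the estimate of the reaction energy at B3LYP-D3(BJ)/def2-SVP is the value at B3LYP/def2-SVP plus 3.9 kcal/mol; 0.5 kcal/mol is the margin, that span's farthest reach from its median; the margin tells how well the one level can stand in for the other in this class, not how accurate either is. On this step 35.0 kcal/mol plus 3.9 kcal/mol gives 38.9 kcal/mol, which is the value computed at B3LYP-D3(BJ)/def2-SVP to the tenth. On the same geometries the more reliable ωB97M-V/def2-TZVP gives this step a reaction energy of +27.8 kcal/mol.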